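`COC(=O)c1ccc([CH2:9][CH2:4][O:1][CH:2]=[O:5])cc1>>COC(=O)c1ccc([CH:9]=[CH2:4])cc1.[O:1]=[CH:2][OH:5]`

`N#CC[CH2:9][CH2:4][O:1][CH:2]=[O:5]>>N#CC[CH:9]=[CH2:4].[O:1]=[CH:2][OH:5]`

As drawn, from left to right, either reaction is an ester pyrolysis (syn elimination of an acid from a carboxylic or carbonic ester).

The one change between the two structures is the group on C9: the 4-(methoxycarbonyl)phenyl member carries a benzene ring there, with a methyl ester para to C9, and the cyanomethyl member carries a methylene bearing a cyano group. Each starting molecule is a formate ester of a primary alcohol. In both, C4 is a methylene bound to O1, C2 is the formyl carbon, and O5 is the carbonyl oxygen of the formate. C9 is the neighbouring methylene, joined to C4 and holding H9.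

The bond changes are the same in both reactions. H9-O5 forms, while H9-C9 and C4-O1 break. C9-C4 rises to a double bond, O1-C2 rises to a double bond, and C2-O5 drops to a single bond. At the transition state, H9, C9, C4, O1, C2 and O5 form a ring of six atoms.

The changed group sits directly on C9, a reacting atom that gives up H9 and ends as one carbon of the new alkene. The 4-(methoxycarbonyl)phenyl member gives the styrene `C=Cc1ccc(C(=O)OC)cc1`, with the methyl ester still on the ring. The cyanomethyl member gives the terminal alkene `C=CCC#N`, with the cyano group still in place. Each reaction also releases formic acid, `O=CO`.

Each structure is optimised at B3LYP-D3(BJ)/def2-SVP, and the harmonic frequencies are computed on it at the same level; a barrier means, for both members, the height above the reactant at its lowest located minimum; the level and the medium stay the same throughout: B3LYP-D3(BJ)/def2-SVP, in the gas phase; gaps of 1.0 kcal/mol or less are left uncalled; zero-point-corrected means that the zero-point energy of the harmonic vibrations is added to the electronic energy.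

In electronic energy the calculation gives 45.1 kcal/mol for the 4-(methoxycarbonyl)phenyl member and 50.1 kcal/mol for the cyanomethyl member; between the two lies a gap of 5.0 kcal/mol, the 4-(methoxycarbonyl)phenyl member being the lower.

The 4-(methoxycarbonyl)phenyl member's barrier stands at 40.4 kcal/mol and the cyanomethyl member's at 45.1 kcal/mol in the zero-point-corrected energy; the 4-(methoxycarbonyl)phenyl member's is the lower by 4.7 kcal/mol.

From electronic energy to the zero-point-corrected energy the 4-(methoxycarbonyl)phenyl member's barrier moves by -4.7 kcal/mol and the cyanomethyl member's by -5.0 kcal/mol; the cyanomethyl member's barrier less the 4-(methoxycarbonyl)phenyl member's makes a gap of +5.0 kcal/mol before the change and of +4.7 kcal/mol after, a move of 0.3 kcal/mol.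

Across 157 counted pairs of 169 reactions in this class, a gap moves by 0.2 kcal/mol in the median where a barrier moves by 4.6 kcal/mol (sizes alone), and by 0.4 kcal/mol or less in eight pairs of ten; where the gap is called in electronic energy, in 105 pairs, the order holds in the zero-point-corrected energy in 102, turns in none and is too close to call in 3; this pair is one of those counted.

As for a further pair of this class, the gap in electronic energy carries over to the zero-point-corrected energy as it is, within 0.4 kcal/mol in eight cases of ten; against a gap's 0.2 kcal/mol, a barrier's own median move is 4.6 kcal/mol: twice as much or more; what is counted is how the change of the kind of energy carries through a pair, not the error of the harmonic treatment.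

Here the gap moves by 0.3 kcal/mol and so lies within the 0.4 kcal/mol that eight of ten keep; the 4-(methoxycarbonyl)phenyl member has the lower barrier in electronic energy and in the zero-point-corrected energy alike: the order holds.

How often such an estimate holds was counted on some computed cases of the class; for further cases it may hold less often.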